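Question: what does "the barrier" of this step mean, given that one saddle point can be quoted as several correct numbers?

Start from the structures: `FC(F)(F)[C:4]#[N+:5][N-:6]c1ccccc1.C[CH:8]=[O:2]>>C[C@@H:8]1[N:6](c2ccccc2)[N:5]=[C:4](C(F)(F)F)[O:2]1`. In the left-hand molecule C4 carries the trifluoromethyl group and N6 carries the phenyl ring, while N5 stands between them with a positive formal charge and N6 bears a negative one. In the second molecule C8 carries a methyl group and a hydrogen, and it is double-bonded to O2. The chain C4, N5, N6 has C4 and N6 as its ends, and the carbonyl group has C8 and O2 as its ends. Two bonds form, C4-O2 and N6-C8. O2-C8 drops to a single bond, and C4-N5 is drawn as a triple bond on the left and as a double bond on the right. The product holds a ring of five atoms: O2, C4, N5, N6 and C8. C4 keeps the trifluoromethyl group, N6 keeps the phenyl ring and C8 keeps the methyl group.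

As drawn, from left to right, this step is a 1,3-dipolar cycloaddition of a nitrile imine to a carbonyl group.

The reacting atoms form a ring of five atoms at the transition state. How high does that saddle point stand? From which starting point is its height counted? What happens to the number when the same structures go to another level of theory? And where does the step end?

The convention comes here: barriers are counted from the separated molecules; unless something else is named they are given in electronic energy, in the gas phase, at ωB97M-V/def2-TZVP//B3LYP-D3(BJ)/def2-SVP. On that footing the step has a barrier in electronic energy above the separated molecules at ωB97M-V/def2-TZVP//B3LYP-D3(BJ)/def2-SVP in the gas phase that comes to 7.3 kcal/mol.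

The separated molecules are one possible zero. The complex that the two molecules form is a second one, and the same saddle point, counted from there, has a barrier in electronic energy above the complex of the two partners at ωB97M-V/def2-TZVP//B3LYP-D3(BJ)/def2-SVP in the gas phase that comes to 11.8 kcal/mol.

How far apart do the two zeros lie on the method that supplied the geometries? Counted from the complex of the two partners the barrier in electronic energy at B3LYP-D3(BJ)/def2-SVP in the gas phase is 6.7 kcal/mol higher than counted from the separated molecules. Keep basis-set superposition in mind: with a double-zeta basis, partners that sit close use each other's basis functions, so the complex and the saddle point both come out a few kcal/mol too low relative to the separated molecules.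

Now the level of theory, with the structures held as they are. What does each level give for one and the same saddle point? On the geometries optimised at B3LYP-D3(BJ)/def2-SVP, the saddle point's and those of the minima on both sides, the barrier in electronic energy above the separated molecules in the gas phase comes to 3.5 kcal/mol at B3LYP-D3(BJ)/def2-SVP, 8.3 kcal/mol at M06-2X/6-311+G(d,p), 8.4 kcal/mol at ωB97X-D/6-311+G(d,p) and 7.3 kcal/mol at ωB97M-V/def2-TZVP. Each of these can also be read as a shift against the method of the geometries. Set against B3LYP-D3(BJ)/def2-SVP, M06-2X/6-311+G(d,p)//B3LYP-D3(BJ)/def2-SVP raises the barrier, counted from the separated molecules, by 4.8 kcal/mol, both in electronic energy in the gas phase. Set against B3LYP-D3(BJ)/def2-SVP, ωB97X-D/6-311+G(d,p)//B3LYP-D3(BJ)/def2-SVP raises the barrier, counted from the separated molecules, by 4.9 kcal/mol, both in electronic energy in the gas phase.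

Where does the step lead? The step has a reaction energy in electronic energy between the minima at the two ends of the path at ωB97M-V/def2-TZVP//B3LYP-D3(BJ)/def2-SVP in the gas phase that comes to -53.3 kcal/mol. It has a reaction energy in electronic energy between the minima at the two ends of the path at B3LYP-D3(BJ)/def2-SVP in the gas phase that comes to -45.7 kcal/mol.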